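Good morning, and look at the board with me: `COC(=O)[C:8](C#N)=[N+:5]=[N-:2].O=[N+]([O-])[CH:6]=[CH2:9]>>COC(=O)[C@@:8]1(C#N)[N:5]=[N:2][CH2:9][C@@H:6]1[N+](=O)[O-]`. What sits on the reacting atoms? On the left, C8 is the carbon of the diazo unit, and it carries two groups, a methyl ester group and a cyano group. Next to it stands N5, drawn with a positive formal charge, and at the end of the chain stands N2, drawn with a negative one. The second molecule is nitroethene, `[CH2:9]=[CH:6][N+](=O)[O-]`. Its C6 carries the nitro group and a hydrogen, and its C9 is a methylene end, joined to C6 by a double bond.

Now the right-hand side. What do you find there? A ring of five atoms: going round it, you meet C8, N5, N2, C9 and C6. Is anything lost? No: every atom on the left reappears in the product. Which new bonds close that ring? C8-C6 forms, and N2-C9 forms. Which drawn double bonds change? C8-N5 drops to a single bond, and C6-C9 drops to a single bond. N5 and N2 stand joined by a double bond on both sides of the arrow, and on the right neither of them bears a formal charge. The ester and cyano groups stay on C8, and the nitro group stays on C6. In the product C8 carries four different groups, and so does C6.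

And the saddle point between the two sides? There the reacting atoms form a ring of five atoms, and the ester carbonyl group is s-cis to the reacting C8-N5 double bond. So how high is the barrier to this step?

Each number in a solvent rests on single points at the gas-phase geometries, in electronic energy at B3LYP-D3(BJ)/def2-SVP, and is set against the gas phase; the barrier is counted from the complex of the two partners; up to 0.5 kcal/mol counts as about the same. For this saddle point the calculation gives a barrier of 24.5 kcal/mol in the gas phase. For acetonitrile, the conductor-like model lowers the barrier by 1.0 kcal/mol; SMD lowers it by 1.6 kcal/mol. For toluene, the conductor-like model lowers the barrier by 0.6 kcal/mol; SMD lowers it by 0.6 kcal/mol. Between the two solvents in the conductor-like model the barrier differs by 0.4 kcal/mol, which counts as about the same. Charges are IAO charges. The labelled atoms are, as drawn, C8 with its ester and cyano groups, the two nitrogens N5 and N2, C6 with its nitro group and the methylene carbon C9, and the bonds that change at them are C8-C6, N2-C9, C8-N5, C6-C9 and N5-N2, though the last is drawn double on both sides and changes only in its computed order. The labelled atoms bear 0.21 e less charge, whatever its sign, at the transition state than at the reactant end of the path. In every 100 of the 7,221 steps computed alike whose labelled atoms bear over 0.10 e less charge, signs aside, at the transition state, acetonitrile in the conductor-like model lowers the barrier in 31, raises it in 32 and leaves it about the same in 37: this step belongs to the 31 with the lower barrier; in SMD acetonitrile lowers this step's barrier.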